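The forecaster thought first of a ring closure between two molecules in which only double bonds are redistributed. As drawn, the two reactants are `[CH2:7]=[CH:9][C:4](=[CH2:5])F` and `C=CC(=O)[CH:3]=[CH2:1]`, and the product is `C=CC(=O)[C@@H:3]1[CH2:1][CH2:7][CH:9]=[C:4](F)[CH2:5]1`. To fix the names, partner A is `[CH2:7]=[CH:9][C:4](=[CH2:5])F`, which bears C4, C5, C7 and C9, and partner B is `C=CC(=O)[CH:3]=[CH2:1]`, which bears C1 and C3.

What can be read off the drawings? C7-C1 forms and C5-C3 forms, so a ring closes. The fluorine sits on C4, and C3 carries the ketone group. In the product the double bond of the ring lies between C9 and C4, while C7-C9, C4-C5 and C1-C3 have dropped from double to single bonds.

Which of the two new bonds would be further along at the saddle point? The forecaster reasoned that the carbonyl group acts most on C1, the carbon further from it. It therefore expected C7-C1 to be the shorter contact and expected C5-C3 to be the longer one.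

Where on the path would the saddle point lie? The forecaster pictured both new bonds as still long there. It concluded that the transition state should be early.

How high would the climb be? The forecaster reasoned from an ordinary cycloaddition of an enone with a simple diene. It expected a cost in entropy for joining two molecules. It also expected a small penalty for the exo mode and a further one for the regiochemistry.

Now the geometry. The reacting atoms form a ring of six atoms at the saddle point, in the exo arrangement with the ketone's carbonyl group s-cis to the reacting C1-C3 double bond, and the optimised structure has a C7-C1 distance of 2.05 Å at the transition state. For this contact, the forecast of 2.15 Å for C7-C1 is 0.10 Å longer than the calculated value and counts as a hit.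

The other contact comes next. Here the saddle point shows a C5-C3 distance of 2.53 Å. The forecast of 2.38 Å for C5-C3 is 0.15 Å shorter than the calculated value and counts as a hit.

What does the motion across the saddle point look like? The structure carries a single imaginary frequency of 456i cm-1. Within that mode, of the stretching of the two forming bonds in the imaginary mode, C7-C1 makes up 73%.

How far have the bonds come? A convention is needed: the bond orders are of Wiberg's kind, in the IAO basis and the charges are IAO charges, at B3LYP-D3(BJ)/def2-SVP. By that count the analysis yields a bond order of 0.47 for C7-C1 at the transition state and a bond order of 0.25 for C5-C3. In terms of progress, C7-C1 has covered 46% of the way to its product bond order, and C5-C3 has covered 25% of the way to its product bond order. As a single figure, the two forming bonds have made 35% of their change in bond order on average. On the position of the saddle point along the path: the blind forecast that the transition state would be early holds: the transition state is early.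

Does charge move between the two molecules? In the calculation, partner A has given up 0.09 e of charge at the transition state.

Does a surrounding medium matter to the climb? For the energies, the level is PBE0-D3(BJ)/def2-TZVP//B3LYP-D3(BJ)/def2-SVP in the gas phase and the energies are given in free energy (low modes after Grimme, 1 atm), unless something else is named; a barrier is counted from the separated molecules. In the one test, going from the gas phase to the SMD (solvation model based on density) continuum model of toluene at B3LYP-D3(BJ)/def2-SVP, in electronic energy, moves the barrier, counted from the separated molecules, by 0.1 kcal/mol, which counts as about the same. In the other, going from the gas phase to the SMD (solvation model based on density) continuum model of acetonitrile at B3LYP-D3(BJ)/def2-SVP, in electronic energy, moves the barrier, counted from the separated molecules, by 0.1 kcal/mol, which counts as about the same.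

What lies at the far end? The calculation gives a reaction energy of -32.5 kcal/mol in free energy (low modes after Grimme, 1 atm) between the separate, relaxed molecules of the two sides at PBE0-D3(BJ)/def2-TZVP//B3LYP-D3(BJ)/def2-SVP in the gas phase.

What remains is the height of the climb itself. The computed result is a barrier in free energy (low modes after Grimme, 1 atm) above the separated molecules at PBE0-D3(BJ)/def2-TZVP//B3LYP-D3(BJ)/def2-SVP in the gas phase that comes to 24.5 kcal/mol. Set against that figure, the blind forecast of 25.0 kcal/mol for the barrier in free energy (low modes after Grimme, 1 atm) above the separated molecules at PBE0-D3(BJ)/def2-TZVP//B3LYP-D3(BJ)/def2-SVP in the gas phase lies 0.5 kcal/mol over the calculated value and counts as a hit. On the same geometries the more reliable ωB97M-V/def2-TZVP puts this step's barrier 7.1 kcal/mol higher than PBE0-D3(BJ)/def2-TZVP does.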